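I start with what is drawn. The acetyl member is `[CH2:5]=[CH:9][CH2:1][C@@:4](C)([CH:3]=[CH2:8])C(C)=O`. The methoxycarbonylamino member is `[CH2:5]=[CH:9][CH2:1][C@:4](C)([CH:3]=[CH2:8])NC(=O)OC`. In each, C4 carries a methyl group, a vinyl group ending in C8, an allyl arm through C1, and the group that varies. In one molecule that group is joined through its carbonyl carbon. In the other it is joined through nitrogen.

Now the bonds. With labels, the acetyl reaction is `CC(=O)[C@@:4](C)([CH2:1][CH:9]=[CH2:5])[CH:3]=[CH2:8]>>CC(=O)/[C:4](C)=[CH:3]\[CH2:8][CH2:5][CH:9]=[CH2:1]`. C5-C8 forms. C1-C4 breaks. The varied group sits on C4, an atom that loses a bond. At the transition state the reacting atoms form a ring of six atoms, a boat for each member.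

What should that group do to the barrier? The forecaster reasoned that the acetyl carbonyl would help moderately. It thought the carbonyl could take up electron density as C1-C4 lengthened. The forecaster argued that the nitrogen lone pair should help more. It reasoned that this lone pair could push into the weakening C1-C4 bond and into the developing C3-C4 double bond. The forecaster expected the methoxycarbonylamino member to have the lower barrier, and it guessed a size for the gap.

Energies are given in electronic energy at ωB97M-V/def2-TZVP//B3LYP-D3(BJ)/def2-SVP in the gas phase, unless something else is named, and a barrier is counted from the reactant at its lowest located minimum. The blind forecast that the methoxycarbonylamino member would have the lower barrier does not hold: the barrier in electronic energy above the reactant at its lowest located minimum at ωB97M-V/def2-TZVP//B3LYP-D3(BJ)/def2-SVP in the gas phase for the acetyl member, 44.5 kcal/mol, is lower than that for the methoxycarbonylamino member, 45.7 kcal/mol. On the size of the gap, the blind forecast of 3.0 kcal/mol for the gap by which the methoxycarbonylamino member would lie below the other, both barriers taken in electronic energy above the reactant at its lowest located minimum at ωB97M-V/def2-TZVP//B3LYP-D3(BJ)/def2-SVP in the gas phase, came out 4.2 kcal/mol too large. From one member to the other, the barrier in electronic energy above the reactant at its lowest located minimum at ωB97M-V/def2-TZVP//B3LYP-D3(BJ)/def2-SVP in the gas phase of the acetyl member lies 1.2 kcal/mol below that of the methoxycarbonylamino member.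

Now I go inside the two transition states. By bond order is meant the Wiberg bond order in the IAO basis, by charge the IAO charge, at B3LYP-D3(BJ)/def2-SVP. Where on the path do they sit? The transition state is central in both members.

The varied group sits on C4. The next bond to ask about is C1-C4. I set it against C5-C8. C1-C4 is further along than C5-C8 at the transition state of the acetyl member. I read the other member the same way. C1-C4 is further along than C5-C8 at the transition state of the methoxycarbonylamino member. How do the shares of change compare across the pair? The two members are about the same in the share of its change in bond order that C5-C8 has made and the share of its change in bond order that C1-C4 has made, all at the transition state.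

Next come the charges on the reacting carbons. I begin at C4, the atom that bears the varied group. The charge on C4 at the transition state of the acetyl member, -0.03 e, is more negative than that at the transition state of the methoxycarbonylamino member, 0.13 e. Then I move to the carbons of the new bond. The charge on C5 at the transition state of the methoxycarbonylamino member, -0.28 e, is more negative than that at the transition state of the acetyl member, -0.24 e. Now the other end of that bond. The charge on C8 at the transition state of the methoxycarbonylamino member, -0.29 e, is more negative than that at the transition state of the acetyl member, -0.26 e.

Where does the step end? In the drawn products C3 and C4 share a double bond, with the varied group on C4. I compare the two sides of each reaction. The reaction energy in electronic energy between the separate, relaxed molecules of the two sides at ωB97M-V/def2-TZVP//B3LYP-D3(BJ)/def2-SVP in the gas phase for the methoxycarbonylamino member, -3.6 kcal/mol, is lower than that for the acetyl member, -1.4 kcal/mol.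

One last look at the barriers, this time from the geometry calculations themselves. The barrier in electronic energy above the reactant at its lowest located minimum at B3LYP-D3(BJ)/def2-SVP in the gas phase for the methoxycarbonylamino member, 36.2 kcal/mol, is higher than that for the acetyl member, 34.3 kcal/mol.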